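How far along its path does the saddle point lie when `COc1ccc([C:1]2=[CH:7][C:8](=O)[C@H:2]2C#N)cc1>>COc1ccc(/[C:1]([CH:7]=[C:8]=O)=[CH:2]\C#N)cc1` runs from left to right, and does this step go with its class?

Start with the bonds. C8-C2 breaks, and it is the one bond of the ring that goes. C8-C7 rises to a double bond. C1-C2 rises to a double bond. C7-C1 drops to a single bond. Among these four, one breaks and three change their order, and nothing new forms between atoms that stood apart.

Now read the two structures as wholes. The left-hand one has a ring of four carbons, and one of them is a carbonyl carbon. The right-hand one has an open chain in place of that ring, and the phenyl ring stands on both sides.

As drawn, from left to right, this step is an electrocyclic ring opening of a cyclobutenone to a vinylketene.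

Walk round the reactant ring, atom by atom. C1 bears the aryl group: a phenyl ring with a methoxy group para to the point of attachment. C1 is double-bonded to C7, and C7 bears one hydrogen. C7 is joined to C8, which carries the carbonyl oxygen. C8 is joined to C2, and C2 is joined to C1. C2 bears one hydrogen and the cyano group, and it is the one stereocentre drawn in the reactant.

Now walk along the product. C8 is double-bonded to the oxygen and to C7, and that is the ketene end of the chain. C7 still bears its hydrogen and is singly bonded to C1. C1 still bears the aryl group and is double-bonded to C2. C2 still bears its hydrogen and the cyano group, and it stands at the other end of the chain, with C8 and C2 now unbonded.

Every substituent stays on the atom that carried it on the left. The cyano group stands directly on C2, at one end of the breaking bond, and the carbonyl oxygen stands on C8, at the other end. The aryl group stands on C1, one atom away from C2.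

How far a bond has come means the share that it has made of its change in Wiberg bond order between the path's two ends; energies are electronic, at B3LYP-D3(BJ)/def2-SVP, in the gas phase, counted from the minimum at the reactant end of the path. 17.5 kcal/mol is the barrier, -2.4 kcal/mol the reaction energy. The saddle point has C8-C2 at 2.13 Å (bond order 0.38). At the saddle point the breaking bond has come 59% of its way; its class, 632 steps computed alike, has a median of 59%, with eight of ten from 56% to 63%: this step lies inside that span. Halved at the median of their reaction energies, -1.5 kcal/mol, these steps show a median of 58% at the saddle points of the half with the lower reaction energies and of 60% in the other half: in this class the bonds have come less far at the saddle points of the steps with the lower reaction energies; this step is of the half with the lower reaction energies. Over 87 classes computed alike the classes' saddle points lie at a median of 27% in the most downhill third of the classes, by their median reaction energies (-107.9 kcal/mol to -31.5 kcal/mol), of 39% in the middle third and of 51% in the third at the uphill end (-9.5 kcal/mol to +39.7 kcal/mol); this step's class, at -1.5 kcal/mol, stands in the last third; for related steps textbooks know this direction, the more downhill the earlier the saddle point, as the Hammond postulate. In this step's class the bonds have come within 4 points of the class's median in eight of ten or more of the steps: so much to allow for on a next step of the class; less far the lower that next step's reaction energy.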